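In `CO[C:1]([CH:4]=[CH2:3])=[CH2:7].[CH2:6]=[S:2]>>CO[C:1]1=[CH:4][CH2:3][CH2:6][S:2][CH2:7]1`, which bonds have to be made and broken?

As drawn, from left to right, this step is a hetero-Diels-Alder reaction of a diene with a thiocarbonyl compound. Two bonds form, C3-C6 and C7-S2. Three double bonds give way: C1-C7 drops to a single bond, C3-C4 drops to a single bond, and C6-S2 drops to a single bond. Between them, C4-C1 rises to a double bond. The diene is a chain of four carbons, C7, C1, C4 and C3, with a methylene end at C7 and another at C3; C1 carries a methoxy group and C4 carries a hydrogen. The partner is thioformaldehyde, whose methylene carbon C6 is double-bonded to the sulfur S2. The product has a new six-membered ring of C1, C4, C3, C6, S2 and C7: S2 now bears two carbons, C6 and C7, and the methoxy group on C1 stands on the new ring double bond.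

B3LYP-D3(BJ)/def2-SVP for energies, geometries and harmonic frequencies alike, ideal gases at 298.15 K and 1 atm each; in this class two molecules meet at the saddle point, and barriers count from the separated molecules. The Gibbs free energy of activation is the electronic barrier plus the changes in zero-point energy and thermal enthalpy, plus the entropy term, which is minus the temperature times the change in entropy. This step's correction, +13.6 kcal/mol, is the barrier in free energy, 16.0 kcal/mol, less the electronic barrier, 2.4 kcal/mol. By itself the entropy term is +12.5 kcal/mol: two molecules that moved freely are one unit at the saddle point, and that motion is now vibration. Over 148 counted steps of the class: a median correction of +14.7 kcal/mol, +13.8 kcal/mol to +15.8 kcal/mol for four in five; this step's correction lies under that range. With 14.7 kcal/mol added, the electronic barrier met the barrier in free energy within 1.1 kcal/mol in at least four of five counted steps; the same serves for a further step of the class. Checked on this step itself: 17.1 kcal/mol from the rule, 16.0 kcal/mol from the calculation, a distance of 1.1 kcal/mol, inside the margin; the margin is the greater distance from the median to an end of the range, so a step past the end nearer the median may still fall inside it.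

How often such an estimate holds was counted on some computed cases of the class; for further cases it may hold less often.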